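Let us begin with what the forecaster had in front of it: the drawn structures, the bonds that change, the level and the medium, and no number from the calculation. We put the same drawing on the board: `N[C:7](N)=[NH:5].C[C:1](C)=[CH:3]C[CH3:9]>>C[C:1](C)([C:7](N)(N)[NH2:5])[CH:3]1C[CH2:9]1`. Partner A is `[CH3:9]C[CH:3]=[C:1](C)C`, which bears C1, C3, H9 and C9, and partner B is `[NH:5]=[C:7](N)N`, which bears N5 and C7.

Reading the drawing, we count three bonds that form and one that breaks: C3-C9, N5-H9 and C7-C1 form, and C9-H9 breaks. C7-N5 and C1-C3, both drawn double, each drop to a single bond. The product carries a three-membered ring made of C3, C9 and the methylene carbon between them. The reacting atoms form a ring of six atoms: C1, C3, C9, H9, N5 and C7.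

The forecaster pictured a single rearrangement of the ene type, with the added burden of closing the small ring. It reasoned that the chain would have to bend severely for that closure. The forecaster thought that the hydrogen would have to be pulled from an unactivated methyl group. It reasoned that C7 with its three nitrogens would be a poor carbon nucleophile toward a simple alkene, mistaking the role of that carbon, which is the electrophilic end of the C7-N5 double bond. It judged that the amino groups would make N5 a reasonable proton acceptor, but that nothing would ease the ring closure. The forecaster concluded that the barrier would carry all of these burdens. The forecaster expected H9 to sit somewhat nearer N5 than C9 in the cycle. It reasoned that the three-membered ring would have to be largely built before the energy turned over; the transition state should then be late.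

Now we turn to the calculation and ask how high the step stands. Barriers are counted from the separated molecules; unless something else is named they are given in electronic energy, in the gas phase, at M06-2X/def2-TZVP//B3LYP-D3(BJ)/def2-SVP. One figure on our board is a 68.7 kcal/mol barrier in electronic energy above the separated molecules at B3LYP-D3(BJ)/def2-SVP in the gas phase. The figure under our convention is a 77.7 kcal/mol barrier in electronic energy above the separated molecules at M06-2X/def2-TZVP//B3LYP-D3(BJ)/def2-SVP in the gas phase. The blind forecast of 70.0 kcal/mol for the barrier in electronic energy above the separated molecules at M06-2X/def2-TZVP//B3LYP-D3(BJ)/def2-SVP in the gas phase was 7.7 kcal/mol too low.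

What do the two partners pay on the way up? The calculation asks 106.3 kcal/mol of electronic energy to distort partner A into its transition-state shape at B3LYP-D3(BJ)/def2-SVP in the gas phase. For the other partner it asks 18.4 kcal/mol of electronic energy to distort partner B into its transition-state shape at B3LYP-D3(BJ)/def2-SVP in the gas phase. Once distorted, the two meet with an electronic interaction energy of -55.9 kcal/mol between the two distorted partners at the transition state at B3LYP-D3(BJ)/def2-SVP in the gas phase.

We go next to the hydrogen in flight. On the carbon side, the path opens with a C9-H9 distance of 1.10 Å at the reactant end of the path and reaches a C9-H9 distance of 1.86 Å at the transition state. The forecast of 1.40 Å for C9-H9 was 0.46 Å too short. On the nitrogen side, the optimised structure has an N5-H9 distance of 1.08 Å. The forecast of 1.30 Å for N5-H9 was 0.22 Å too long.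

Two carbon-carbon contacts remain on the board. For the ring closure we read a C3-C9 distance of 2.06 Å, and the closed ring has a C3-C9 distance of 1.51 Å at the product end of the path. For the link between the two partners we read a C7-C1 distance of 2.35 Å at the transition state, and the finished bond has a C7-C1 distance of 1.59 Å at the product end of the path.

Next come the electrons and the bonds themselves. By bond order is meant the Wiberg bond order in the IAO basis, by charge the IAO charge, at B3LYP-D3(BJ)/def2-SVP. As for charge, partner B has given up 0.17 e of charge at the transition state, and partner A has taken up 0.17 e of charge at the transition state. On the orbitals of the separate partners, the gap from the HOMO of partner A to the LUMO of partner B at B3LYP-D3(BJ)/def2-SVP, 7.5 eV, is larger than the gap from the HOMO of partner B to the LUMO of partner A at B3LYP-D3(BJ)/def2-SVP, 6.8 eV.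

Now we walk round the ring, bond by bond. C9-H9 stands at 84% of its change in bond order at the transition state, and N5-H9 stands at 80% of its change in bond order. Along the path C9-H9 and N5-H9 change together. C3-C9 stands at 44% of its change in bond order at the transition state. C7-C1 stands at 31% of its change in bond order. The two other ring bonds show a bond order of 1.25 for C7-N5 and a bond order of 1.41 for C1-C3. The path runs in one stage. The four forming and breaking bonds have made 60% of their change in bond order on average at the transition state, and the calculation gives a synchronicity of 0.75 at the transition state. The blind forecast that the transition state would be late does not hold: this is a central transition state.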